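`CC1(C)C([C:2](c2cn(CCN)c3ccccc23)=[O:3])C1(C)C.[IrH+:4]<-1<-2<-3<-45(<-[c-]6([c]4([c]3(C)[c]1([c]62C)C)C)C)<-[NH2:6]CC[N:7]5S(=O)(C)=O`

Start with what stays the same: the tetramethylcyclopropyl group on C2, and the indole on that carbon with its aminoethyl arm. Here is the ketone with its iridium hydride partner: `CC1(C)C([C:2](c2cn(CCN)c3ccccc23)=[O:3])C1(C)C.[IrH+:4]<-1<-2<-3<-45(<-[c-]6([c]4([c]3(C)[c]1([c]62C)C)C)C)<-[NH2:6]CC[N:7]5S(=O)(C)=O>>CC1(C)C([C@H:2](c2cn(CCN)c3ccccc23)[OH:3])C1(C)C.[Ir+:4]<-1<-2<-3<-45(<-[c]6([c-]1(C)[c]2([c]4([c]63C)C)C)C)[N:7](CC[NH:6]5)S(=O)(=O)C`. Arrows in the drawing mark atoms through which ligands lend electrons to the metal, and neighbouring carbons with arrows are held side-on as one unit. The two molecules lie together as one complex at the start and at the end. Structures and energies are those of a neural network potential, OrbMol v2. What sits on the metal? The ligands of Ir4 at the start include pentamethylcyclopentadienyl and a mesylated ethylenediamine. You also find the hydride H4 on Ir4, and H6 on N6. The charges drawn on the metal and on its ring cancel, and the complex is neutral. What happens here is the reduction of a carbonyl group by an iridium hydride and the amine bound beside it. As the drawing has it, C2-H4 and O3-H6 form while Ir4-H4 and N6-H6 break.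

The forecaster was given the drawing, the kind of step, the method and a note on the starting form, and no number. The forecaster judged the hydride a moderately strong donor, pushed by the electron-rich ring ligand, and reasoned that the mesyl group on N7 made H6 fairly acidic and steadied the amido product. It expected a concerted but asynchronous transfer, with hydride reaching C2 ahead of the proton reaching O3, all outside the metal's inner sphere. It judged the carbonyl a poor acceptor, with the indole donating into it and giving the ketone vinylogous amide character that reduction would destroy. It reasoned that the basic O3 took a good hydrogen bond from N6-H6, and that contact between the aromatic ring and the ring ligand helped a little, limited by the methyl groups. It expected a moderate barrier and a mildly uphill step, with the lost conjugation and the cost of the amido outweighing the gain from reducing the carbonyl, and a hydrogen bond from O3-H6 to the amido nitrogen softening the product. It inferred a somewhat late saddle point from the uphill step and the poor acceptor.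

Now you can hold each of those reasons against the calculation. OrbMol v2 aims to copy ωB97M-V/def2-TZVPD; a small network taught at that level on similar steps corrected the electronic energies. Zero-point energy is not part of the electronic energies, and a hydrogen moves in this step. Barriers count from the starting form, as gas-phase electronic energy. The calculation locates a saddle point 29.5 kcal/mol above the start. The barrier starts from one arrangement and conformer of the partners, and a lower one is not ruled out. The forecast of 14.0 kcal/mol for the barrier was 15.5 kcal/mol too low. Counted from the start, the final form is 15.3 kcal/mol higher. The guess of 4.0 kcal/mol for the end minus the start ended up 11.3 kcal/mol too low. The aromatic ring on C2 faces the ring ligand of Ir4, and the opposite arrangement was not computed.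

What does the saddle point look like? At the saddle point the hydride lies nearer to carbon than to the metal but still bridges both, and the proton is on the move. C2-H4 is 1.28 Å at the top of the barrier and 1.10 Å in the final form. The guess for C2-H4 in the transition structure, 1.50 Å, was 0.22 Å too long. Ir4-H4 runs from 1.59 Å in the starting form to 1.81 Å at the top of the barrier. The guess of 1.74 Å for Ir4-H4 in the transition state ended up 0.07 Å too short. In the starting form N6-H6 is 1.02 Å, at the top of the barrier 1.24 Å. The saddle-point length of O3-H6 is left out, as the method fixes it less well. O3-H6 is 0.97 Å in the final form. How does the carbonyl fare? In the starting form O3-C2 is 1.23 Å, at the top of the barrier 1.33 Å, in the final form 1.43 Å. And the nitrogens on the metal? Ir4-N6 runs from 2.15 Å through 2.09 Å at the top of the barrier to 1.94 Å. Ir4-N7 stands at 2.08 Å at the top of the barrier, against 2.11 Å in the starting form and 2.04 Å in the final form. What of the angles? The angle Ir4-H4-C2 is 149° at the top of the barrier, and the angle N6-H6-O3 is 162° at the top of the barrier.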